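Read off the drawing `CCOc1cccc[c:1]1[N+:8]#[C-:6]>>CCOc1cccc[c:1]1[C:6]#[N:8]`, the benzene ring of the reactant carries two groups on adjacent carbons: an isocyano group on C1 and an ethoxy group on the ring carbon next to C1. The nitrogen of the isocyano group, N8, is the atom bound to the ring, and it bears a formal positive charge; the outer carbon, C6, bears a formal negative charge and has N8 as its one neighbour. The remaining four ring carbons carry hydrogen. In the product the same ring and the same ethoxy group stand unchanged, but the group on C1 is now a cyano group: C6 is the atom bound to the ring, N8 is the outer atom, and neither bears a formal charge. N8 and C6 are joined by a triple bond in both drawings. What has to happen is confined to C1: one bond to the group is lost, and another is made to the other atom of the same group. The reactant and the product are isomers, with the same atoms on both sides. The ring keeps its six carbons in both drawings. The ethoxy group stands next to C1 and has no bond that changes. The drawings fix the two ends of the step and are silent on the energy between them. How high is the saddle point that joins them?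

No structure was relaxed in a solvent: each number there rests on single points at the gas-phase geometries and is set against the gas phase; energies are electronic, at B3LYP-D3(BJ)/def2-SVP, the barrier counted from the minimum at the reactant end of the path; 0.5 kcal/mol or less counts as about the same. The calculation finds a barrier of 40.9 kcal/mol in the gas phase for this exchange of partners at C1. For acetonitrile, the conductor-like model raises the barrier by 0.4 kcal/mol; SMD leaves it unchanged to the tenth of a kcal/mol: both count as about the same as in the gas phase. For toluene, the conductor-like model raises the barrier by 0.2 kcal/mol; SMD raises it by 0.1 kcal/mol: both count as about the same as in the gas phase. In the conductor-like model the barrier comes out about the same in acetonitrile and in toluene: 0.2 kcal/mol apart. By charge is meant the IAO charge. The labelled atoms are C1, the ring carbon that carries the group as drawn, and N8 and C6, the nitrogen and carbon of that group; at them C1-N8 breaks and C1-C6 forms. Signs aside, the labelled atoms bear about as much charge at the transition state as at the reactant end of the path. Of every 100 steps computed alike whose labelled atoms bear about as much charge, signs aside, at the transition state, acetonitrile in the conductor-like model lowers the barrier in 54, leaves it about the same in 33 and raises it in 13: this step is one of the 33 with about the same barrier; in SMD acetonitrile leaves this step's barrier about the same.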